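What sits on the reacting atoms as drawn? In `C=C[N:9]=[N+:4]=[N-:5].C[C:2](Oc1ccccc1)=[CH2:8]>>C=C[N:9]1[N:4]=[N:5][CH2:8][C@:2]1(C)Oc1ccccc1`, N9 of the azide carries a vinyl group, C2 of the alkene carries a methyl group and a phenoxy group, and C8 is a bare methylene end.

The step drawn here, read from left to right, is a 1,3-dipolar cycloaddition of an azide to an alkene.

The new bonds are N9-C2 and N5-C8, and they close a ring of five atoms in the product. C2-C8 drops to a single bond, and N9-N4 drops to a single bond too.

What should such a pairing cost? From the structures one would expect the phenoxy oxygen to push density onto C8. The forecaster reasoned that C8 should bond to N5, the more electrophilic end of the azide. C2 would carry partial positive charge and pair with N9. That polarity match should lower the barrier. It reasoned that the ring should share the oxygen lone pair and weaken that push. Conjugation of the azide with its vinyl group should also cost a little. On the energy released, the forecaster reasoned that exchanging two pi bonds for two carbon-nitrogen bonds should pay well. Lost conjugation in both reactants should trim that gain.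

Before any number means something, one must ask which energy it is and where it is counted from. The setting, unless another is named: electronic energy, ωB97M-V/def2-TZVP//B3LYP-D3(BJ)/def2-SVP, the gas phase, with a barrier measured from the separated molecules.

How high, then, is the saddle point? The calculation finds a 20.0 kcal/mol barrier above the separated molecules, in electronic energy at ωB97M-V/def2-TZVP//B3LYP-D3(BJ)/def2-SVP in the gas phase. The blind forecast of 19.0 kcal/mol for the barrier in electronic energy above the separated molecules at ωB97M-V/def2-TZVP//B3LYP-D3(BJ)/def2-SVP in the gas phase came out 1.0 kcal/mol too low, which counts as a hit.

Is that bare figure the whole story? Zero-point energy comes in next, with a 20.9 kcal/mol barrier above the separated molecules, in electronic energy with zero-point energy at ωB97M-V/def2-TZVP//B3LYP-D3(BJ)/def2-SVP in the gas phase. The enthalpy of activation is the heat taken up in reaching the saddle point at constant pressure, with vibrational and thermal motion counted in. Its value is a 20.3 kcal/mol barrier above the separated molecules, in enthalpy at ωB97M-V/def2-TZVP//B3LYP-D3(BJ)/def2-SVP in the gas phase.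

And what of free energy? The harmonic treatment yields a 34.2 kcal/mol barrier above the separated molecules, in free energy (harmonic, 1 atm) at ωB97M-V/def2-TZVP//B3LYP-D3(BJ)/def2-SVP in the gas phase. How much rides on the low modes? Their treatment after Grimme brings a 34.7 kcal/mol barrier above the separated molecules, in free energy (low modes after Grimme, 1 atm) at ωB97M-V/def2-TZVP//B3LYP-D3(BJ)/def2-SVP in the gas phase. Does the standard state matter? The harmonic figure becomes a 32.3 kcal/mol barrier above the separated molecules, in free energy (harmonic, 1 M) at ωB97M-V/def2-TZVP//B3LYP-D3(BJ)/def2-SVP in the gas phase. With the Grimme treatment, the same change of state leaves a 32.8 kcal/mol barrier above the separated molecules, in free energy (low modes after Grimme, 1 M) at ωB97M-V/def2-TZVP//B3LYP-D3(BJ)/def2-SVP in the gas phase.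

Where does the step lead? The path ends with a reaction energy of -27.7 kcal/mol between the minima at the two ends of the path, in electronic energy at ωB97M-V/def2-TZVP//B3LYP-D3(BJ)/def2-SVP in the gas phase. The geometry method returns a reaction energy of -23.2 kcal/mol between the minima at the two ends of the path, in electronic energy at B3LYP-D3(BJ)/def2-SVP in the gas phase. The separated species show a reaction energy of -31.6 kcal/mol between the separate, relaxed molecules of the two sides, in electronic energy at ωB97M-V/def2-TZVP//B3LYP-D3(BJ)/def2-SVP in the gas phase. The blind forecast of -30.0 kcal/mol for the reaction energy in electronic energy between the separate, relaxed molecules of the two sides at ωB97M-V/def2-TZVP//B3LYP-D3(BJ)/def2-SVP in the gas phase came out 1.6 kcal/mol too high, which counts as a hit.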